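Read as drawn, the reaction `C#C[C:4]#[C:5][C@@H:1]1[O:9][CH2:3]1>>C#C[C:4]1=[C:5]=[CH:1][O:9][CH2:3]1` joins an epoxide to a conjugated diyne at one ring carbon. Its class: steps of two public data sets, computed anew, in which bonds between the same elements form, break and change their order in the same pattern.

The three-membered ring consists of C1, C3 and O9. C3 is a methylene group with two hydrogens and no further substituent. C1 is the stereocentre of the reactant: beyond its two ring neighbours it bears one hydrogen and the diyne chain. The chain is attached through C5, which is triply bonded to C4. C4 in turn carries a terminal ethynyl group, whose two carbons take no part in the bond changes. O9 bears nothing beyond the two ring carbons. Neither molecule carries a formal charge, and the two are isomers.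

One bond forms and one breaks as drawn. C1-C3 breaks, which opens the epoxide at its carbon-carbon edge, while both carbon-oxygen links of the ring remain in the drawn product. C4-C3 forms, so the methylene carbon is now attached to the chain carbon that holds the ethynyl group. C4-C5, a triple bond in the reactant, is drawn as a double bond in the product.

What is new in the product is a five-membered ring of C4, C5, C1, O9 and C3, with oxygen as its one heteroatom. Inside this ring C5 carries two double bonds, one to C4 and one to C1, which makes an allene unit part of the ring. C4 bears the ethynyl group and C3, and C1 bears its hydrogen and O9.

Both barriers are electronic energies in the gas phase, counted from the minimum at the reactant end of the path, on geometries from B3LYP-D3(BJ)/def2-SVP. At B3LYP/def2-SVP this step's barrier is 84.4 kcal/mol, at B3LYP-D3(BJ)/def2-SVP 82.7 kcal/mol: a move by -1.7 kcal/mol. In its class, 32 steps computed alike, the same change comes to -0.9 kcal/mol in the median and to between -1.7 kcal/mol and -0.5 kcal/mol in eight of ten: this step lies at the lower edge of that span. What to allow for on a next step of this class computed alike: 0.8 kcal/mol around the barrier at B3LYP/def2-SVP with the class's median added, as in eight of ten or more of these steps. On this step itself 84.4 kcal/mol with the median added gives 83.5 kcal/mol, 0.8 kcal/mol from the 82.7 kcal/mol at B3LYP-D3(BJ)/def2-SVP: within that allowance; without the median added the miss is 1.7 kcal/mol; this step is itself among the 32 steps counted.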